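Question: for the step `CNC[C:5](=O)[O:6][CH3:4]>>CNC[CH:5]=O.[O:6]=[CH2:4]`, how high is the barrier, and by how much does that number differ from level to level on one set of geometries?

Answer: in `CNC[C:5](=O)[O:6][CH3:4]` the carbonyl carbon C5 carries a doubly bonded oxygen, a methylene group that leads on to the methylamino nitrogen, and the ester oxygen O6. O6 bears the methyl carbon C4, and H4 is one of the three hydrogens on C4. The products are the aldehyde `CNC[CH:5]=O` and `[CH2:4]=[O:6]`. Read across the arrow, C5-H4 forms, C4-H4 breaks and C5-O6 breaks, while O6-C4 rises to a double bond. No bond of the methylamino chain changes. At the saddle point the reacting atoms form a ring of four atoms.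

The saddle point and the minima on both sides were optimised at B3LYP-D3(BJ)/def2-SVP, and every other level is a single point on those geometries. What, then, does the geometry's own level give, and how far does each single point stand from it? The level is B3LYP-D3(BJ)/def2-SVP in the gas phase and the energies are given in electronic energy, unless something else is named; a barrier is counted from the minimum at the reactant end of the path. The calculation gives a barrier in electronic energy above the minimum at the reactant end of the path at B3LYP-D3(BJ)/def2-SVP in the gas phase that comes to 78.1 kcal/mol. For the overall change of the step, it gives a 34.7 kcal/mol reaction energy in electronic energy between the minima at the two ends of the path at B3LYP-D3(BJ)/def2-SVP in the gas phase.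

What does the first single point yield for the step? Its computed climb is a barrier in electronic energy above the minimum at the reactant end of the path at B3LYP/def2-SVP//B3LYP-D3(BJ)/def2-SVP in the gas phase that comes to 79.0 kcal/mol. Between the two ends of the step stands a 34.8 kcal/mol reaction energy in electronic energy between the minima at the two ends of the path at B3LYP/def2-SVP//B3LYP-D3(BJ)/def2-SVP in the gas phase. How large is the shift? Set against B3LYP-D3(BJ)/def2-SVP, B3LYP/def2-SVP//B3LYP-D3(BJ)/def2-SVP moves the barrier, counted from the minimum at the reactant end of the path, by 0.9 kcal/mol, which counts as about the same, both in electronic energy in the gas phase.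

The next single point has a barrier in electronic energy above the minimum at the reactant end of the path at M06-2X/def2-TZVP//B3LYP-D3(BJ)/def2-SVP in the gas phase that comes to 82.5 kcal/mol. Its figure for the overall change is a 36.5 kcal/mol reaction energy in electronic energy between the minima at the two ends of the path at M06-2X/def2-TZVP//B3LYP-D3(BJ)/def2-SVP in the gas phase. And its shift? Set against B3LYP-D3(BJ)/def2-SVP, M06-2X/def2-TZVP//B3LYP-D3(BJ)/def2-SVP raises the barrier, counted from the minimum at the reactant end of the path, by 4.4 kcal/mol, both in electronic energy in the gas phase.

The remaining single point has a barrier in electronic energy above the minimum at the reactant end of the path at ωB97M-V/def2-TZVP//B3LYP-D3(BJ)/def2-SVP in the gas phase that comes to 80.6 kcal/mol. For the overall change, the computed value is a 34.8 kcal/mol reaction energy in electronic energy between the minima at the two ends of the path at ωB97M-V/def2-TZVP//B3LYP-D3(BJ)/def2-SVP in the gas phase. Set against B3LYP-D3(BJ)/def2-SVP, ωB97M-V/def2-TZVP//B3LYP-D3(BJ)/def2-SVP raises the barrier, counted from the minimum at the reactant end of the path, by 2.5 kcal/mol, both in electronic energy in the gas phase.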